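Start with what the drawings settle. The diene `[CH2:3]=[CH:4]/[CH:1]=[CH:6]/OC` has a methoxy group on its end carbon C6, and the diene `[CH2:3]=[CH:4]/[CH:1]=[CH:6]/C#N` has a cyano group on that same carbon. Nothing else differs. The partner in both reactions is `C/[CH:8]=[CH:9]/C#N`, with a methyl group on C8 and a cyano group on C9. C3, the other end of the diene, is a plain methylene end. Two bonds form, C3-C8 and C6-C9, and at the transition state the reacting atoms form a ring of six atoms, exo in both members. So the changed group sits on an atom that gains a bond, and that atom joins C9, which carries the partner's cyano group.

What should such a group do? The forecaster reasoned that the partner's cyano group made it poor in electrons and eager for a rich diene. It reasoned that the methoxy group would push density into the diene and suit the pairing of the ends. It argued that a cyano group on C6 would draw density out of the diene, so that two electron-poor partners would meet with weak orbital gain. The forecaster expected the methoxy member to have the lower barrier, and it guessed a gap of definite size.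

Barriers are counted from the separated molecules; unless something else is named they are given in electronic energy, in the gas phase, at ωB97M-V/def2-TZVP//B3LYP-D3(BJ)/def2-SVP. The blind forecast that the methoxy member would have the lower barrier holds: the barrier in electronic energy above the separated molecules at ωB97M-V/def2-TZVP//B3LYP-D3(BJ)/def2-SVP in the gas phase for the cyano member, 21.9 kcal/mol, is higher than that for the methoxy member, 18.7 kcal/mol. On the size of the gap, the blind forecast of 5.0 kcal/mol for the gap by which the methoxy member would lie below the other, both barriers taken in electronic energy above the separated molecules at ωB97M-V/def2-TZVP//B3LYP-D3(BJ)/def2-SVP in the gas phase, came out 1.8 kcal/mol too large, which counts as a hit. How far apart do the two barriers stand? The barrier in electronic energy above the separated molecules at ωB97M-V/def2-TZVP//B3LYP-D3(BJ)/def2-SVP in the gas phase of the cyano member lies 3.2 kcal/mol above that of the methoxy member. A second pair of barriers belongs beside these: the barrier in electronic energy above the separated molecules at B3LYP-D3(BJ)/def2-SVP in the gas phase for the cyano member, 15.5 kcal/mol, is higher than that for the methoxy member, 12.0 kcal/mol.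

What has to be known next is how each transition state is built. The charges are IAO charges and the bond orders are of Wiberg's kind, in the IAO basis, at B3LYP-D3(BJ)/def2-SVP. Where on the path does each one stand? The transition state is early in both members. The bond to test is the one at the changed carbon, C6-C9. How far has it come? The share of its change in bond order that C6-C9 has made at the transition state of the cyano member, 29%, is larger than that at the transition state of the methoxy member, 22%. The other new bond, C3-C8, lies at the opposite end of the diene, and the question now goes to it and to its carbon C8. The two members are about the same in the share of its change in bond order that C3-C8 has made and the charge on C8, all at the transition state. How do the two new bonds compare inside the methoxy member? C3-C8 is further along than C6-C9 at the transition state of the methoxy member.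

Next come the charges. A sceptic wants the changed carbon itself: the charge on C6 at the transition state of the cyano member, -0.16 e, is more negative than that at the transition state of the methoxy member, 0.11 e. At the far end of the diene stands C3: the charge on C3 at the transition state of the cyano member, -0.24 e, is more positive than that at the transition state of the methoxy member, -0.27 e. Does the end of the step differ? The reaction energy in electronic energy between the separate, relaxed molecules of the two sides at ωB97M-V/def2-TZVP//B3LYP-D3(BJ)/def2-SVP in the gas phase for the methoxy member, -40.5 kcal/mol, and that for the cyano member, -40.3 kcal/mol, are about the same. One reacting atom still needs its number, C9, the partner of C6: the charge on C9 at the transition state of the methoxy member, -0.26 e, is more negative than that at the transition state of the cyano member, -0.19 e. Does the charge on C9 go along with the barrier here? In this pair the lower barrier in electronic energy above the separated molecules at ωB97M-V/def2-TZVP//B3LYP-D3(BJ)/def2-SVP in the gas phase goes with the more negative charge on C9 at the transition state.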